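`COCc1cccc([C:9]#[N+:4][S-:1])c1.C[CH:8]=[CH2:2]`

Reading off the drawing, reacting atoms outward. C9 is the carbon of the nitrile sulfide, and it carries a benzene ring; a methoxymethyl group stands on that ring, meta to C9. N4 sits between C9 and S1, with a formal plus charge on N4 and a formal minus charge on S1. In the partner, propene, C8 carries a methyl group and one hydrogen, while C2 is a methylene end with two hydrogens. The step as drawn: `COCc1cccc([C:9]#[N+:4][S-:1])c1.C[CH:8]=[CH2:2]>>COCc1cccc([C:9]2=[N:4][S:1][CH2:2][C@H:8]2C)c1`.

The step drawn here, read from left to right, is a 1,3-dipolar cycloaddition of a nitrile sulfide to an alkene.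

On the left stand two separate molecules, the nitrile sulfide `COCc1cccc([C:9]#[N+:4][S-:1])c1` and propene `[CH2:2]=[CH:8]C`. On the right stands one molecule, `COCc1cccc([C:9]2=[N:4][S:1][CH2:2][C@H:8]2C)c1`, which holds every atom of both. Two bonds are new on the product side: C9-C8 forms, joining the nitrile carbon to the methyl-bearing alkene carbon, and S1-C2 forms, joining sulfur to the methylene end. No bond between two atoms of the left side is gone outright. What is lost is multiple-bond character: C8-C2 drops to a single bond, and C9-N4, drawn triple on the left, is drawn double on the right. The product molecule has a five-membered ring of one sulfur, one nitrogen and three carbons. Its drawing has no formal charges. C8 is a stereocentre in the product, bearing the methyl group, one hydrogen, C9 and C2, and it is drawn with one defined configuration.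

Electronic energies in the gas phase are used throughout; by reaction energy is meant the difference between the separate, relaxed molecules of the two sides; one set of geometries, optimised at B3LYP-D3(BJ)/def2-SVP, serves both levels. The reaction energy of this step is -44.2 kcal/mol at B3LYP-D3(BJ)/def2-SVP, -52.1 kcal/mol at ωB97M-V/def2-TZVP; the shift is -7.9 kcal/mol. For this class (792 counted steps), the shift has its median at -7.6 kcal/mol; -9.4 kcal/mol to -6.3 kcal/mol holds eight of ten; this step, one of those counted, lies inside that span. Given a further step of the class, take 7.6 kcal/mol off the value at B3LYP-D3(BJ)/def2-SVP, and the result estimates its reaction energy at ωB97M-V/def2-TZVP, allowing 1.8 kcal/mol (how far the span above reaches from its median); that margin is on the change of level alone. On this step: -44.2 kcal/mol less 7.6 kcal/mol gives -51.8 kcal/mol; the value computed at ωB97M-V/def2-TZVP is -52.1 kcal/mol, 0.3 kcal/mol away, inside the margin.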